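How high is the barrier for this step, and what happens on the metal along the way? The drawing gives the step: `[Pd+:2]<-1<-2(<-[P:3](c3ccccc3)(c3ccccc3)CC[P:4]2(c2ccccc2)c2ccccc2)([c:6]2sc3n(c2)c(C=O)c(n3)-c2ccc(F)cc2)<-[CH2:1]=[CH:5]1C#N>>[Pd+:2]<-1<-2<-3([C@@H:5](C#N)[CH2:1][c:6]14[cH]2n1c(nc(-c2ccc(F)cc2)c1C=O)s4)<-[P:3](c1ccccc1)(CC[P:4]3(c1ccccc1)c1ccccc1)c1ccccc1`
In kind, the step is an insertion of an alkene into a bond between cationic palladium and an aryl carbon.
At the start Pd2 bears bis(diphenylphosphino)ethane, and the same metal holds C6 of the aryl group and, side-on, the alkene C1-C5.
Energies and coordinates were obtained with a neural network potential, OrbMol v2.
C5 bears a nitrile group, and C1 is the unsubstituted end of the alkene. The aryl group is a fused pair of rings that share a nitrogen atom. The ring with C6 contains sulfur, and the other ring carries a formyl group and a fluorophenyl group. In the end structure, C1 links C5 to C6, and C5 is bonded to Pd2. As drawn, C6-C1 forms, Pd2-C1 breaks, Pd2-C6 loosens, C1-C5 drops from a double to a single bond and Pd2-C5 goes from a dative to a single bond.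

The drawing leaves several matters open. Which atoms lie opposite each other on Pd2? On Pd2, C6 lies opposite P3 at the start and C5 opposite P4 at the end; rearranged forms were left out. Does the alkene have to turn before the step? At the start the alkene already lies near the plane of the other ligands, and the cost of turning it from an upright form is not counted. What holds the moved ring on the metal at the end? At the end the ring that moved is held side-on by Pd2, through C6 and a neighbouring carbon, drawn as two arrows. What charge does the whole complex carry, and does a counterion accompany it? The complex carries a single positive charge overall, and the counterion was left out.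

The shape comes next, beginning with the new bond. C6-C1 reads 2.04 Å in the transition structure, against 2.78 Å in the first minimum and 1.51 Å in the second minimum. The metal's bonds to the carbons follow. Pd2-C6 is 2.05 Å in the first minimum and 2.11 Å at the saddle. Pd2-C1 runs from 2.34 Å in the first minimum to 2.41 Å at the transition state and to 2.75 Å in the second minimum. Pd2-C5 runs from 2.16 Å in the transition structure to 2.10 Å in the second minimum. The alkene's own bond is read next. At the saddle point C5-C1 stands at 1.43 Å; it is 1.36 Å in the first minimum and 1.53 Å in the second minimum. The phosphorus atoms complete the picture. At the transition state Pd2-P3 comes to 2.29 Å; it is 2.35 Å in the first minimum and 2.25 Å in the second minimum. In the first minimum Pd2-P4 is 2.27 Å, at the transition state 2.29 Å, in the second minimum 2.38 Å.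

OrbMol v2 was fitted to ωB97M-V/def2-TZVPD, and a small network trained at this level on like steps corrected the electronic energies.
The opening question can now be answered.
Barriers count from the starting minimum, as gas-phase electronic energy, if nothing else is said.
The step requires a climb of 9.7 kcal/mol in electronic energy to the saddle point.
A single starting conformer lies behind the barrier.
Beside this figure stands 10.3 kcal/mol as the free energy of activation at 298 K and one atmosphere (Grimme's treatment of low modes).
The correction enters the electronic energy only, and the thermal terms are the potential's own.
The end lies 19.0 kcal/mol below the start in electronic energy, and the free energy of the step at 298 K comes to -17.2 kcal/mol. The profile also gives a barrier that comes to 28.7 kcal/mol in electronic energy for the way back.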